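At the reactant end of the path stands `[H]/N=C1/[CH-:8][C:2](C)(C)[N+:4]1=C`, with every bond still as drawn. The molecule is a four-membered ring. Going round it, the carbanionic carbon C8 is bonded to C2, the carbon that carries two methyl groups; C2 is bonded to N4; N4 is bonded to the ring carbon that bears the exocyclic imine with its N-H bond; and that carbon is bonded back to C8. N4 also holds an exocyclic methylene group through a double bond and carries the formal positive charge, while C8 carries the formal negative one. The product is `[H]/N=C(/[CH:8]=[C:2](C)C)[N:4]=C`, an open chain in which neither atom is charged. Comparing the two drawings shows what has to happen. C2-N4 breaks, and the ring opens at that place. C2-C8 rises to a double bond, which takes up the electron pair drawn on C8, and N4 keeps its methylene group and its link to the imine carbon. The whole change reads `[H]/N=C1/[CH-:8][C:2](C)(C)[N+:4]1=C>>[H]/N=C(/[CH:8]=[C:2](C)C)[N:4]=C`.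

Three questions are open. How does the length of the ring bond develop along the path? Where on that path does the transition state lie? How high is the energy there?

Two conventions are needed to follow the path. For the energies, barriers are counted from the minimum at the reactant end of the path; unless something else is named they are given in electronic energy, in the gas phase, at B3LYP-D3(BJ)/def2-SVP. For the electronic structure, the bond orders are of Wiberg's kind, in the IAO basis and the charges are IAO charges.

The place to look in the molecule is the ring bond between the dimethyl-substituted carbon and the iminium nitrogen. 2% into the stretch of the path in which the bonds change, the electronic energy at B3LYP-D3(BJ)/def2-SVP in the gas phase stands at 4.8 kcal/mol above the minimum at the reactant end of the path; C2-N4 is 1.58 Å long (bond order 0.84).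

The next thing to locate is the top of the profile. In the calculation, the transition state lies at 34% of the stretch of the path in which the bonds change. As for its character, judged by how far the bond changes have come, the transition state is central. The shape of the profile is also settled by the computed path: the path has a single stage. The saddle point corresponds to an 11.3 kcal/mol barrier in electronic energy above the minimum at the reactant end of the path at B3LYP-D3(BJ)/def2-SVP in the gas phase. A single-point energy on the same geometry yields a 12.6 kcal/mol barrier in electronic energy above the minimum at the reactant end of the path at ωB97M-V/def2-TZVP//B3LYP-D3(BJ)/def2-SVP in the gas phase.

How far along does the ring bond pass the midpoint of its change? According to the computed bond orders, C2-N4 reaches half of its change at 40% of the stretch of the path in which the bonds change.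

Beyond the saddle point the same two atoms remain the ones to watch, now on the product side of the profile, where the chain with its new carbon-carbon double bond is taking shape. 51% into the stretch of the path in which the bonds change, the electronic energy at B3LYP-D3(BJ)/def2-SVP in the gas phase stands at 8.2 kcal/mol above the minimum at the reactant end of the path; C2-N4 is 2.02 Å long (bond order 0.31).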